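In the reaction `N#C[C:1]1=[C:8](C#N)[C@@:10]2(c3c(F)c(F)c(F)c(F)c3F)[CH:4]=[CH:5][C@@H:9]1[CH2:2][CH2:3]2>>N#C[c:1]1[c:8](C#N)[c:10](-c2c(F)c(F)c(F)c(F)c2F)[cH:4][cH:5][cH:9]1.[CH2:2]=[CH2:3]`, a pentafluorophenyl group sits on C10, a cyano group sits on C8 next to it, and a second cyano group sits on C1, while C9 bears one hydrogen.

As drawn, from left to right, this step is a retro-Diels-Alder loss of an alkene from a bicyclooctadiene to an arene.

What does the reactant look like as drawn? It has two bridgeheads, C9 and C10, joined by three bridges. The first bridge is the double bond C8-C1 with its two cyano groups, C8 on C10 and C1 on C9. The second is the double bond C5-C4, with one hydrogen on each carbon, C4 on C10 and C5 on C9. The third is the single bond C2-C3 between two methylene groups, C3 on C10 and C2 on C9. Any two of the bridges close a six-membered ring. Both bridgeheads are drawn as stereocentres, and the product has none.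

Which bonds are broken? Two: C10-C3 breaks and C9-C2 breaks. These are the bonds that tie the saturated bridge to the bridgeheads. The drawing shows no new bond between atoms that stand apart in the reactant.

What happens to the bonds that remain? C2-C3 rises to a double bond. C10-C8, C10-C4, C1-C9 and C9-C5, all single in the reactant, each gain double-bond character. C8-C1 and C5-C4, double in the reactant, become ring bonds of the arene.

What is new in the products? A benzene ring now runs through C1, C8, C10, C4, C5 and C9. It bears cyano groups on C1 and C8, the pentafluorophenyl group on C10, and hydrogen on C4, C5 and C9. Ethene leaves from C2 and C3.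

Both barriers count from the reactant at its lowest located minimum, at B3LYP-D3(BJ)/def2-SVP in the gas phase, with geometries and harmonic frequencies of that level; in this class one molecule passes through the saddle point. Added here is the change in zero-point energy, the energy that a molecule's vibrations keep even at absolute zero. In electronic energy 28.6 kcal/mol, with zero-point energy 26.0 kcal/mol: this reaction's correction comes to -2.6 kcal/mol. 113 reactions counted for the class: a median correction of -2.7 kcal/mol, four in five between -3.0 kcal/mol and -2.5 kcal/mol. For a further reaction of the class: its electronic barrier less 2.7 kcal/mol, margin 0.3 kcal/mol: enough in at least four of five counted reactions. Here: 28.6 kcal/mol less 2.7 kcal/mol leaves 25.9 kcal/mol, against 26.0 kcal/mol computed: 0.1 kcal/mol apart, inside the margin. On the same geometries the more reliable ωB97M-V/def2-TZVP gives this step an electronic barrier of 36.2 kcal/mol.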